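What does the step on our board cost in energy? We write it out with labels on the reacting atoms: `c1cc(C#N)ccc1Nc1n[c:9]([cH:1][c:3](O)n1)[O:2][CH2:6][CH:10]=[CH2:5]>>[CH:10](=[CH2:6])[CH2:5][C@@H:1]1[C:3](=NC(Nc2ccc(C#N)cc2)=N[C:9]1=[O:2])O`. This is the Claisen rearrangement of an allyl aryl ether.

Let us read the left side slowly. A six-membered ring with two nitrogens carries O2 on C9, and O2 carries the three-carbon chain C6, C10, C5, with the double bond between C10 and C5. Next to C9 stands C1, the ring carbon with a hydrogen, and next to C1 stands C3 with its hydroxyl group. Across the ring, the carbon between the two nitrogens holds an amino nitrogen, which links to a benzene ring bearing a cyano group. On the right, C1 holds the chain through C5 and keeps its hydrogen, and C9 is a carbonyl carbon.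

One bond forms, C5-C1, and one breaks, C6-O2. Around them, O2-C9 becomes a double bond, C10-C6 becomes a double bond, and C5-C10 becomes single. C9-C1 and C1-C3 each drop to a single bond.

Now our questions. At the saddle point, how long are C5-C1 and C6-O2? How much bond does each carry there? What of the bonds in the chain and in the ring?

The computed geometry has C5-C1 at 2.22 Å and C6-O2 at 2.00 Å at the transition state. Two reference lengths stand beside those: C6-O2 measuring 1.44 Å at the path's reactant end, and C5-C1 measuring 1.55 Å at the product end.

Now the bonding, and we note that GFN2-xTB supplied the Wiberg bond orders. The saddle-point geometry gives us a bond order of 0.32 for C5-C1 at the saddle and a bond order of 0.36 for C6-O2. In the chain, we find a bond order of 1.42 for C10-C6 and a bond order of 1.51 for C5-C10. Around C9 and C1, the ring has a bond order of 1.40 for O2-C9, a bond order of 1.21 for C9-C1 and a bond order of 1.20 for C1-C3.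

How high, then, is the climb? We fix one setting for the energies: the zero is the minimum on the reactant side, with gas-phase electronic energy, save where noted. OrbMol v2 (a neural network potential) supplied both geometries and energies. The step on our board comes with a 38.2 kcal/mol barrier. And what is the balance of the step? The computation returns a 3.5 kcal/mol reaction energy between the minima at either end. The path was traced from a single initial conformer. The potential imitates ωB97M-V in def2-TZVPD. A fit to DFT on like steps lowered the energy of the saddle point by three tenths of a kcal/mol.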